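A: Look at what sits on the reacting atoms of `COC(=O)O[C:6]1=[CH:1][C@H:8](C)[N:9]=[N:3][CH2:7]1`. The ring has six atoms: C6, C1, C8, N9, N3 and C7. C8 is bonded to N9 and carries a methyl group and one hydrogen. C7 is bonded to N3 and is a methylene. The methyl carbonate group hangs through its oxygen on C6, the ring carbon next to C7, and C6 has a double bond to C1.

B: And N9 and N3 are the pair between those two carbons?

A: Yes, joined by a double bond. C8-N9 breaks and C7-N3 breaks in the same step, and the two nitrogens leave as dinitrogen. In the drawn product C8-C1 rises to a double bond, C6-C7 rises to a double bond, N9-N3 rises to a triple bond, and C1-C6 drops to a single bond.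

B: What is left of the ring once the nitrogens are gone?

A: The four carbons C7, C6, C1 and C8 stay joined in a chain. That chain carries the methyl group on its terminal carbon C8 and the carbonate on the inner carbon C6.

B: Where is the fork, if every path changes the same bonds?

A: At C8, in the geometry of its new double bond to C1. The second reactant, `COC(=O)OC1=C[C@@H](C)N=NC1`, is drawn as the mirror image of the first, but either enantiomer can take either path. The list of bonds is the same on both paths, and they go by the name of the alkene they make. The E-alkene path is `COC(=O)O[C:6]1=[CH:1][C@H:8](C)[N:9]=[N:3][CH2:7]1>>COC(=O)O[C:6](/[CH:1]=[CH:8]/C)=[CH2:7].[N:9]#[N:3]`. The Z-alkene path is `COC(=O)O[C:6]1=[CH:1][C@@H:8](C)[N:9]=[N:3][CH2:7]1>>COC(=O)O[C:6](/[CH:1]=[CH:8]\C)=[CH2:7].[N:9]#[N:3]`.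

B: What separates the two products as drawn?

A: Across the C1-C8 double bond the methyl group stands trans to C6 in the E-alkene and cis to C6 in the Z-alkene. The carbonate stays on C6 on both paths.

B: What can be said from the structures alone?

A: The forecaster pictured the diene forming in a cisoid shape. It reasoned that a methyl group bound for the E-alkene would point outward into open space. It reasoned that a methyl group bound for the Z-alkene would have to point inward and push against C7 and its hydrogens. The forecaster expected that the E-alkene path would have the lower barrier. It guessed a size for the gap too. What follows is electronic energy at ωB97M-V/def2-TZVP on geometries from B3LYP-D3(BJ)/def2-SVP in the gas phase wherever nothing else is named, with each barrier counted from the reactant at its lowest located minimum. The blind forecast that the E-alkene path would have the lower barrier holds: the barrier in electronic energy above the reactant at its lowest located minimum at ωB97M-V/def2-TZVP//B3LYP-D3(BJ)/def2-SVP in the gas phase on the Z-alkene path, 17.1 kcal/mol, is higher than that on the E-alkene path, 12.3 kcal/mol.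

B: And the size of the gap?

A: The blind forecast of 3.0 kcal/mol for the gap by which the E-alkene path would lie below the other, both barriers taken in electronic energy above the reactant at its lowest located minimum at ωB97M-V/def2-TZVP//B3LYP-D3(BJ)/def2-SVP in the gas phase, came out 1.8 kcal/mol too small, which counts as a hit.

B: State the outcome for the pair.

A: The E-alkene path is favoured over the Z-alkene path, of the paths computed: the barrier in electronic energy above the reactant at its lowest located minimum at ωB97M-V/def2-TZVP//B3LYP-D3(BJ)/def2-SVP in the gas phase of the Z-alkene path lies 4.8 kcal/mol above that of the E-alkene path.

B: And at the level of the geometries?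

A: There, the barrier in electronic energy above the reactant at its lowest located minimum at B3LYP-D3(BJ)/def2-SVP in the gas phase on the Z-alkene path, 13.3 kcal/mol, is higher than that on the E-alkene path, 9.1 kcal/mol.

B: What about the products?

A: The reaction energy in electronic energy between the separate, relaxed molecules of the two sides at ωB97M-V/def2-TZVP//B3LYP-D3(BJ)/def2-SVP in the gas phase on the Z-alkene path, -34.5 kcal/mol, is higher than that on the E-alkene path, -36.3 kcal/mol.

B: Then to the transition states. What do the two breaking bonds look like there?

A: The optimised structures have C8-N9 at 1.85 Å and C7-N3 at 1.81 Å at the E-alkene transition state, beside C8-N9 at 1.83 Å and C7-N3 at 1.88 Å at the Z-alkene transition state. Bond orders are Wiberg bond orders in the IAO basis, at B3LYP-D3(BJ)/def2-SVP.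

B: And how far along is each breaking bond within its own path?

A: At the E-alkene transition state, C8-N9 and C7-N3 are about equally far along, and C7-N3 and C8-N9 are about equally far along at the Z-alkene transition state.

B: Start the comparison at the carbon with the methyl group.

A: At that carbon, the two paths are about the same in the C8-N9 distance and the share of its change in bond order that C8-N9 has made, all at the transition state.

B: Then the methylene end, C7-N3.

A: Here the share of its change in bond order that C7-N3 has made at the Z-alkene transition state, 43%, is larger than that at the E-alkene transition state, 36%.

B: Does the barrier go along with the C7-N3 distance at the transition state?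

A: In this pair the lower barrier in electronic energy above the reactant at its lowest located minimum at ωB97M-V/def2-TZVP//B3LYP-D3(BJ)/def2-SVP in the gas phase goes with the shorter C7-N3 distance at the transition state.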